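Which bonds change in the step `[CH:7]#[N+:6][CH2-:1].CS[CH:4]=[CH2:2]>>CS[C@@H:4]1[CH2:1][N:6]=[CH:7][CH2:2]1`, and what barrier does the calculation give for it?

The step drawn here, read from left to right, is a 1,3-dipolar cycloaddition of a nitrile ylide to an alkene.

C4 of the alkene carries a methylthio group, its sulfur bonded directly to C4, and one hydrogen; C2, its partner in the double bond, is a methylene end. In the ylide, C1 is a methylene carbon with a formal negative charge, bonded to N6, which has a formal positive charge; C7 carries one hydrogen and is triple-bonded to N6. Two bonds form: C7-C2 and C1-C4. The C2-C4 double bond drops to a single bond. The product is a neutral five-membered ring with a carbon-nitrogen double bond between N6 and C7, and C4 is drawn as a stereocentre.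

A solvent model enters by single points alone, on the geometries optimised in the gas phase; the zero of every barrier is the separated molecules; the level is B3LYP-D3(BJ)/def2-SVP throughout, and the kind of energy is electronic.

In the gas phase this step's barrier is 7.3 kcal/mol; in a conductor-like polarizable continuum model of toluene it is 8.6 kcal/mol, a shift of +1.3 kcal/mol with the change of medium.

Looking at all 166 counted steps of this class, the same change of medium shifts the barrier by +1.0 kcal/mol in the median, and by +0.5 kcal/mol to +1.5 kcal/mol in eight of ten; this step belongs to those counted and lies within that span.

Turning to a further step of this class, add 1.0 kcal/mol to the value in the gas phase, and the result estimates that step's barrier in the conductor-like model of toluene, the margin being 0.5 kcal/mol, the span's greatest distance from the median; the margin speaks of the shift alone and leaves open whether the continuum model is right.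

Carried out on this step, the rule gives 7.3 kcal/mol plus 1.0 kcal/mol, that is 8.3 kcal/mol; the calculation in the conductor-like model of toluene gives 8.6 kcal/mol, so that 0.3 kcal/mol lies between the two, inside the margin; without the 1.0 kcal/mol of the rule the gap is 1.3 kcal/mol.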